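Reading `O=[C:2]=[CH:7]Br.Clc1ccccc1[CH:5]=[O:4]>>O=[C:2]1[C@H:7](Br)[C@@H:5](c2ccccc2Cl)[O:4]1` as a synthetic chemist, I start with what hangs on each reacting atom. The left-hand partner is bromoketene: C7 carries a bromine and one hydrogen and is doubly bonded to C2, and C2 carries one further doubly bonded oxygen and no other group. The other partner is a benzaldehyde with a chlorine on the ring. C5 is the aldehyde carbon, with one hydrogen, a benzene ring and a double bond to O4. The chlorine stands in the ortho position, on the ring carbon next to the one that bears C5. O4 carries no group at all: its only neighbour is C5.

Each partner brings one double bond to the reaction, C7-C2 from the ketene and C5-O4 from the aldehyde. Nothing leaves: every atom of the two partners ends up in the product, and this is a plain addition.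

The product `O=[C:2]1[O:4][C@H:5](c2ccccc2Cl)[C@H:7]1Br` is a lactone with a four-membered ring of one oxygen and three carbons. Walking round that ring gives C2, C7, C5, O4 and back to C2. C7 holds its bromine and its hydrogen and has C5 as a new neighbour. C5 holds its hydrogen and the chlorinated ring and stays bonded to O4, now by a single bond. O4 has C2 as its second neighbour, and C2 keeps its outer oxygen as the lactone carbonyl. The bromine therefore stands on the ring carbon next to the carbonyl, and the chlorinated ring stands on the ring carbon next to the ring oxygen. C7 and C5 are both drawn as stereocentres with a defined configuration.

How high is the barrier on the way from the two partners to this ring?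

Energies are electronic, at B3LYP-D3(BJ)/def2-SVP; the barrier is counted from the complex of the two partners; each number in a solvent rests on single points at the gas-phase geometries and is set against the gas phase; 0.5 kcal/mol or less counts as about the same. The calculation gives this step a barrier of 17.4 kcal/mol in the gas phase. With the conductor-like model, acetonitrile lowers the barrier by 4.2 kcal/mol; toluene lowers it by 2.0 kcal/mol. With SMD, acetonitrile lowers the barrier by 4.7 kcal/mol; toluene lowers it by 2.2 kcal/mol. For each solvent the two continuum models, the conductor-like one and SMD, give barriers within 0.5 kcal/mol of each other. By charge is meant the IAO charge. The labelled atoms are C2, the central ketene carbon, C7, the carbon with the bromine, C5, the aldehyde carbon, and O4, the aldehyde oxygen: C7-C5 forms, C2-O4 forms, C7-C2 drops to a single bond and C5-O4 drops to a single bond. Signs aside, the labelled atoms bear 0.17 e less charge at the transition state than at the reactant end of the path. In every 100 steps computed alike whose labelled atoms bear over 0.10 e less charge, signs aside, at the transition state, acetonitrile in the conductor-like model lowers the barrier in 30, raises it in 35 and leaves it about the same in 35: this step belongs to the 30 with the lower barrier; in SMD acetonitrile lowers this step's barrier.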